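`COC(=O)[N-:8]/[N+:1](C)=[N:6]/C.CC(=O)O[CH:7]=[CH2:5]`

N8 carries a methoxycarbonyl group and a formal negative charge. Its neighbour N1 carries a methyl group and a formal positive charge, and N6, joined to N1 by a double bond, carries another methyl group. On the alkene, C7 carries one hydrogen and an acetoxy group, attached through oxygen, while C5, doubly bonded to C7, is a methylene end. The whole reaction is drawn as `COC(=O)[N-:8]/[N+:1](C)=[N:6]/C.CC(=O)O[CH:7]=[CH2:5]>>COC(=O)[N:8]1[N:1](C)[N:6](C)[CH2:5][C@@H:7]1OC(C)=O`.

As drawn, from left to right, this step is a 1,3-dipolar cycloaddition of an azimine to an alkene.

Which atoms are the ends of the two reacting units? The three nitrogens form a chain of N8, N1 and N6 with N1 in the middle, so N8 and N6 are its ends. C7 and C5 are the two ends of the alkene.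

Which bonds change? Two bonds form. N6-C5 forms between the methyl-bearing end of the chain and the methylene end of the alkene. N8-C7 forms between the end with the methoxycarbonyl group and the carbon with the acetoxy group. N6-N1 drops to a single bond, and C5-C7 drops to a single bond.

Which shape does the transition state take? It is the exo one, with the acetoxy group as the reference group.

What is new in the product? It holds a five-membered ring of N8, N1, N6, C5 and C7, with every ring bond single and no formal charge on N8 or N1. The acetoxy group now stands on a ring carbon, C7, next to N8, which bears the methoxycarbonyl group, and C7 is a stereocentre as drawn.

Measured from the separated molecules, the two barriers share one level, B3LYP-D3(BJ)/def2-SVP, which also gave geometries and harmonic frequencies; each gas counts as ideal, 1 atm, 298.15 K; in this class two molecules meet at the saddle point.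

Three terms lead from the electronic barrier to the free energy of activation: zero-point energy, thermal enthalpy, and minus the temperature times the entropy, each as a change.

In electronic energy the barrier is 3.9 kcal/mol, in free energy 19.2 kcal/mol: this step's correction comes to +15.3 kcal/mol.

The entropy term alone comes to +14.7 kcal/mol: at the saddle point two molecules move as one unit, and free motion has turned into vibration.

Over 198 counted steps of the class: a median correction of +15.4 kcal/mol, +14.1 kcal/mol to +16.4 kcal/mol for four in five; this step's correction lies inside that range.

Adding 15.4 kcal/mol to the electronic barrier of each of these steps gave the one in free energy to within 1.3 kcal/mol in at least four cases in five: the margin to keep.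

Here: 3.9 kcal/mol plus 15.4 kcal/mol makes 19.3 kcal/mol, against 19.2 kcal/mol computed: 0.1 kcal/mol apart, inside the margin. On the same geometries the more reliable ωB97M-V/def2-TZVP gives this step an electronic barrier of 11.3 kcal/mol.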